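`C/[N+:5]([O-:9])=[CH:6]/c1cccs1.FC(F)(F)[C:7]#[CH:2]`

Student: Which bonds have to be made and broken in this step, and what does its barrier come to in two kinds of calculation?

Tutor: C6-C7 and O9-C2 are the two bonds to be made in `C/[N+:5]([O-:9])=[CH:6]/c1cccs1.FC(F)(F)[C:7]#[CH:2]>>C[N:5]1[O:9][CH:2]=[C:7](C(F)(F)F)[C@@H:6]1c1cccs1`. The step drawn here, read from left to right, is a 1,3-dipolar cycloaddition of a nitrone to an alkyne.

The first molecule is a nitrone. Its N5 carries a methyl group and a formal plus charge, and O9, singly bonded to N5, carries a formal minus charge. N5 is double-bonded to C6, and C6 bears one hydrogen and a thiophene ring, attached through the ring carbon next to sulfur. The second molecule is a terminal alkyne, with a triple bond between C7 and C2. C2 bears one hydrogen, and C7 bears the trifluoromethyl group.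

Each new bond joins an end of the nitrone to an end of the alkyne. C6-C7 links the carbon bearing the thiophene ring to the carbon bearing the trifluoromethyl group, and O9-C2 links the oxygen to the alkyne carbon with the hydrogen. No bond is broken outright. C6-N5 drops to a single bond, and C7-C2, triple in the alkyne, is drawn double in the product. New in the product is a five-membered ring of N5, O9, C2, C7 and C6, with no formal charges, and C6 is drawn as a stereocentre bearing its hydrogen and the thiophene ring.

The geometries come from B3LYP-D3(BJ)/def2-SVP; the barriers, electronic energies in the gas phase, count from the complex of the two partners. +2.4 kcal/mol: by so much this step's barrier moves from B3LYP-D3(BJ)/def2-SVP, 16.0 kcal/mol, to B3LYP-D3(BJ)/def2-TZVP, 18.4 kcal/mol. Of its class 55 steps are computed alike: for them that move has a median of +1.9 kcal/mol, and eight of ten lie between +1.3 kcal/mol and +2.7 kcal/mol: this step lies inside that span. What carries over to a next step computed alike is the barrier at B3LYP-D3(BJ)/def2-SVP plus the class's median, with an allowance of 0.8 kcal/mol, as an estimate of the barrier at B3LYP-D3(BJ)/def2-TZVP: among the steps counted the allowance covered eight of ten or more. Taken as it is, this step's barrier at B3LYP-D3(BJ)/def2-SVP misses the one at B3LYP-D3(BJ)/def2-TZVP by 2.4 kcal/mol; the sum with the median, 17.9 kcal/mol, is 0.5 kcal/mol off, within the allowance. None of the 55 steps counted is this step.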